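Which atoms of these two molecules end up joined, and what stands on them?

Let us start with the groups as drawn. On the left, `FC(F)(F)[C:3]#[N+:9][O-:5]` has a trifluoromethyl group on C3, the carbon at one end of the chain C3, N9, O5. The partner `FC(F)[C:2](C(F)(F)F)=[O:7]` has two groups on its carbonyl carbon C2: a trifluoromethyl group and a difluoromethyl group, whose carbon also bears one hydrogen. O7 is the carbonyl oxygen and has no other neighbour. On the right stands one product, `FC(F)[C@@:2]1(C(F)(F)F)[O:5][N:9]=[C:3](C(F)(F)F)[O:7]1`.

As drawn, from left to right, this step is a 1,3-dipolar cycloaddition of a nitrile oxide to a carbonyl group.

Now read the new bonds off the labels. C3-O7 forms, joining the nitrile oxide carbon to the carbonyl oxygen. O5-C2 forms, joining the nitrile oxide oxygen to the carbonyl carbon. No bond breaks as drawn. C3-N9 is a triple bond on the left and a double bond on the right, and O7-C2 drops to a single bond. The left side carries formal charges, plus on N9 and minus on O5; the product is drawn with none. The three atoms of the chain and the two of the carbonyl group make a ring of five atoms, running C2, O5, N9, C3, O7 and back to C2. C2 now carries four different neighbours: O5, O7, the trifluoromethyl group and the difluoromethyl group, and the product is drawn as one configuration at that centre. C3 carries O7, N9 and its trifluoromethyl group.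

Each reaction energy is taken between the separate, relaxed molecules of the two sides; the comparison is of electronic energies in the gas phase; both levels are run on one set of geometries, from B3LYP-D3(BJ)/def2-SVP. From B3LYP/def2-SVP to B3LYP-D3(BJ)/def2-SVP this step's reaction energy goes from -33.7 kcal/mol to -39.0 kcal/mol: the reaction energy shifts by -5.3 kcal/mol. For this class (73 counted steps), the median shift is -5.1 kcal/mol and eight of ten fall between -5.7 kcal/mol and -4.2 kcal/mol; among those counted, this step lies inside that span. For a further step of this class, its reaction energy at B3LYP/def2-SVP less 5.1 kcal/mol stands for the one at B3LYP-D3(BJ)/def2-SVP; 0.9 kcal/mol is the margin, as far as that span reaches from the median; it is the shift's spread that the margin measures: how near either level comes to the true value is another matter. Worked on this step, -33.7 kcal/mol less 5.1 kcal/mol makes -38.8 kcal/mol; the value computed at B3LYP-D3(BJ)/def2-SVP is -39.0 kcal/mol, 0.2 kcal/mol away, inside the margin.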